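The reaction as drawn, `C/[N:2]=[N+:9](\C)[N-:3]C.C/[CH:1]=[CH:7]\C>>C[N:2]1[N:9](C)[N:3](C)[C@@H:7](C)[C@H:1]1C`, carries a methyl group on every one of its reacting atoms.

The step drawn here, read from left to right, is a 1,3-dipolar cycloaddition of an azimine to an alkene.

What does the azimine bring to the step? Its structure, `C/[N:2]=[N+:9](\C)[N-:3]C`, is a chain of three nitrogens in the order N2, N9, N3. N2 is joined to N9 by a double bond, and N9 is joined to N3 by a single bond. N9 carries the formal positive charge, N3 the formal negative charge, and N2 carries no formal charge. Each of the three nitrogens bears one methyl group, which puts a group on the middle atom N9 as well as on both ends of the chain.

What does the alkene bring? Its structure, `C/[CH:1]=[CH:7]\C`, has a double bond between C1 and C7. Each of these two carbons bears one methyl group and one hydrogen, and the drawing places the two methyl groups cis across the double bond.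

Which atoms meet? The two ends of the nitrogen chain meet the two ends of the double bond. Two bonds form: N2-C1 and N3-C7. N9 stands between the two nitrogens that react and gains no new bond to carbon.

What becomes of the bonds already there? C1-C7 drops to a single bond, and N2-N9 drops to a single bond. N9-N3 is drawn single on both sides of the reaction. The drawing shows no bond that breaks, and the formal charges of the azimine are gone from the product.

What comes out? The product, `C[N:2]1[N:9](C)[N:3](C)[C@@H:7](C)[C@H:1]1C`, is a saturated ring of five atoms, three nitrogens and two carbons, running N2, N9, N3, C7, C1. Each ring atom bears a methyl group, three on nitrogen and two on carbon. C1 and C7 each keep their hydrogen, and both are drawn with a defined configuration.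

What shape do the reacting atoms take on the way? At the saddle point of the calculation they form a ring of five atoms, and the arrangement is exo, with the methyl group of the alkene as the reference group.

A bond's progress is the share made of its change in Wiberg bond order from end to end of the path; the energies, electronic, in the gas phase, at B3LYP-D3(BJ)/def2-SVP, count from the complex of the two partners. The step has a barrier of 12.2 kcal/mol and a reaction energy of -30.4 kcal/mol. At the saddle point N2-C1 measures 2.15 Å (bond order 0.36) and N3-C7 measures 2.15 Å (bond order 0.36).

On the mean the two forming bonds have come 37% of their way at the saddle point; the 227 steps of its class computed alike show a median of 38%, eight of ten between 33% and 41%: this step lies inside that span. Halved at the median of their reaction energies, -29.2 kcal/mol, these steps show a median of 37% at the saddle points of the more downhill half and of 39% in the other half: in this class the bonds have come less far at the saddle points of the more downhill steps; this step is of the more downhill half. Beside two other classes computed alike, from the most downhill on, each with its median reaction energy and the median of how far the bonds have come at its saddle points: 171 steps of the kind a 1,3-dipolar cycloaddition of a nitrile ylide to an alkene: -61.9 kcal/mol, 23%; this step's own class, 227 steps: -29.2 kcal/mol, 38%; 495 steps of the kind a cheletropic loss of sulfur dioxide from a 3-sulfolene to a diene: +1.0 kcal/mol, 54%. Within 5 points of the median of this step's class: there lie eight of ten or more of its steps, and so much a next step of the class has to allow for; less far the more downhill that next step is. At the more reliable ωB97M-V/def2-TZVP the median reaction energy for the 1,3-dipolar cycloaddition of a nitrile ylide to an alkene would be about -70 kcal/mol in place of -61.9 kcal/mol. At ωB97M-V/def2-TZVP the median reaction energy for the cheletropic loss of sulfur dioxide from a 3-sulfolene to a diene would be about +14 kcal/mol in place of +1.0 kcal/mol.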